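Start with what is on the ring. `O=[N+]([O-])[C:8]1=[CH:5][C@H:7]([SiH3:4])[CH:6]=[CH:3]1>>O=[N+]([O-])[C:8]1=[CH:3][C@@H:6]([SiH3:4])[CH:7]=[CH:5]1` As drawn, the reactant is a ring of five carbons. C8 carries the nitro group and C7 carries the silyl group, and C5 stands between those two carbons. C6 is the other ring neighbour of C7, and C3 closes the ring back to C8. C7 is the one saturated ring carbon.

As drawn, from left to right, this step is a [1,5]-sigmatropic shift of a silyl group around a cyclopentadiene ring.

Setting the two sides against each other, Si4-C7 breaks and Si4-C6 forms. In the same step, C6-C3 drops to a single bond, C8-C5 drops to a single bond, C7-C5 rises to a double bond and C3-C8 rises to a double bond. The nitro group stays on C8. Counted round the ring, the silyl carbon of the product stands one ring atom away from C8, as C7 does in the reactant.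

The saddle point and the minima on both sides were optimised at B3LYP-D3(BJ)/def2-SVP, and each other level here is a single point on those geometries. How high is the barrier to this shift, what separates the two sides in energy, and how far do those numbers differ from level to level?

What follows is electronic energy at B3LYP-D3(BJ)/def2-SVP in the gas phase wherever nothing else is named, with each barrier counted from the reactant at its lowest located minimum. For the passage of the silyl group from C7 to C6, the calculation finds a barrier in electronic energy above the reactant at its lowest located minimum at B3LYP-D3(BJ)/def2-SVP in the gas phase that comes to 13.5 kcal/mol. Between the two sides of the equation stands a reaction energy in electronic energy between the separate, relaxed molecules of the two sides at B3LYP-D3(BJ)/def2-SVP in the gas phase that comes to 0.0 kcal/mol.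

Now the single points. The first of them brings a barrier in electronic energy above the reactant at its lowest located minimum at B3LYP/6-31G(d)//B3LYP-D3(BJ)/def2-SVP in the gas phase that comes to 13.9 kcal/mol. Next to it stands a reaction energy in electronic energy between the separate, relaxed molecules of the two sides at B3LYP/6-31G(d)//B3LYP-D3(BJ)/def2-SVP in the gas phase that comes to 0.0 kcal/mol. Set against B3LYP-D3(BJ)/def2-SVP, B3LYP/6-31G(d)//B3LYP-D3(BJ)/def2-SVP moves the barrier, counted from the reactant at its lowest located minimum, by 0.4 kcal/mol, which counts as about the same, both in electronic energy in the gas phase.

The second single point brings a barrier in electronic energy above the reactant at its lowest located minimum at B3LYP-D3(BJ)/6-31G(d)//B3LYP-D3(BJ)/def2-SVP in the gas phase that comes to 13.6 kcal/mol. Beside it comes a reaction energy in electronic energy between the separate, relaxed molecules of the two sides at B3LYP-D3(BJ)/6-31G(d)//B3LYP-D3(BJ)/def2-SVP in the gas phase that comes to 0.0 kcal/mol. Set against B3LYP-D3(BJ)/def2-SVP, B3LYP-D3(BJ)/6-31G(d)//B3LYP-D3(BJ)/def2-SVP moves the barrier, counted from the reactant at its lowest located minimum, by 0.0 kcal/mol, which counts as about the same, both in electronic energy in the gas phase.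

What about the triple-zeta basis set? There the calculation has a barrier in electronic energy above the reactant at its lowest located minimum at B3LYP-D3(BJ)/def2-TZVP//B3LYP-D3(BJ)/def2-SVP in the gas phase that comes to 13.3 kcal/mol. For the two sides it has a reaction energy in electronic energy between the separate, relaxed molecules of the two sides at B3LYP-D3(BJ)/def2-TZVP//B3LYP-D3(BJ)/def2-SVP in the gas phase that comes to 0.0 kcal/mol. Set against B3LYP-D3(BJ)/def2-SVP, B3LYP-D3(BJ)/def2-TZVP//B3LYP-D3(BJ)/def2-SVP moves the barrier, counted from the reactant at its lowest located minimum, by 0.2 kcal/mol, which counts as about the same, both in electronic energy in the gas phase.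

One level remains, with a different density functional on that basis set. It brings a barrier in electronic energy above the reactant at its lowest located minimum at PBE0-D3(BJ)/def2-TZVP//B3LYP-D3(BJ)/def2-SVP in the gas phase that comes to 10.5 kcal/mol. Alongside comes a reaction energy in electronic energy between the separate, relaxed molecules of the two sides at PBE0-D3(BJ)/def2-TZVP//B3LYP-D3(BJ)/def2-SVP in the gas phase that comes to 0.0 kcal/mol. Set against B3LYP-D3(BJ)/def2-SVP, PBE0-D3(BJ)/def2-TZVP//B3LYP-D3(BJ)/def2-SVP lowers the barrier, counted from the reactant at its lowest located minimum, by 3.0 kcal/mol, both in electronic energy in the gas phase.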